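What is the barrier of the step `CC(C)(C)[CH:6]=[N+:2]=[N-:5].C1COC([C:9]#[CH:3])O1>>CC(C)(C)[C@H:6]1[N:2]=[N:5][C:9](C2OCCO2)=[CH:3]1`, and how does its number move with the level of theory and the medium?

The tert-butyl group sits on C6, the diazo carbon of `CC(C)(C)[CH:6]=[N+:2]=[N-:5]`, which also carries one hydrogen. C6 is doubly bonded to N2, the central nitrogen with the formal positive charge, and N2 is bonded to N5, the terminal nitrogen with the formal negative charge. In `[CH:3]#[C:9]C1OCCO1` the triple bond joins C3, which carries one hydrogen, to C9, which carries a saturated five-membered ring with two oxygen atoms. That ring is a cyclic acetal, and its acetal carbon is attached directly to C9.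

Two bonds form, C6-C3 and N5-C9. C6-N2 drops to a single bond, and C3-C9 drops to a double bond. The product `CC(C)(C)[C@@H:6]1[CH:3]=[C:9](C2OCCO2)[N:5]=[N:2]1` holds a five-membered ring of C6, N2, N5, C9 and C3, and C6 keeps the tert-butyl group and its hydrogen.

The step drawn here, read from left to right, is a 1,3-dipolar cycloaddition of a diazo compound to an alkyne.

The forecaster reasoned that the tert-butyl group would raise the filled orbital of the dipole. It reasoned that the acetal group would lower the empty orbital of the alkyne somewhat. The forecaster expected a barrier somewhat below that of an unactivated alkyl alkyne. The forecaster reasoned that two weak pi bonds would give way to two sigma bonds. It thought the energy-rich diazo group should add to that gain. It expected a negative reaction energy.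

Two questions now stand: how high the saddle point lies, and how far the path descends. The convention comes first: here the level is ωB97M-V/def2-TZVP//B3LYP-D3(BJ)/def2-SVP in the gas phase, energies are told in electronic energy and a barrier is measured from the complex of the two partners, save where something else is named.

The answer to the opening question is a 16.8 kcal/mol barrier above the complex of the two partners, in electronic energy at ωB97M-V/def2-TZVP//B3LYP-D3(BJ)/def2-SVP in the gas phase. On that height, the blind forecast of 16.0 kcal/mol for the barrier in electronic energy above the complex of the two partners at ωB97M-V/def2-TZVP//B3LYP-D3(BJ)/def2-SVP in the gas phase was 0.8 kcal/mol too low, which counts as a hit.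

The question of level comes next: one set of structures, the saddle point and the minima on both sides as optimised at B3LYP-D3(BJ)/def2-SVP, gives a barrier in electronic energy above the complex of the two partners in the gas phase of 16.1 kcal/mol at B3LYP-D3(BJ)/def2-SVP, 14.2 kcal/mol at PBE0-D3(BJ)/def2-TZVP, 17.6 kcal/mol at ωB97X-D/6-311+G(d,p), 18.4 kcal/mol at ωB97X-D/def2-TZVP and 16.8 kcal/mol at ωB97M-V/def2-TZVP. Measured against the level of the geometries, going from B3LYP-D3(BJ)/def2-SVP to PBE0-D3(BJ)/def2-TZVP//B3LYP-D3(BJ)/def2-SVP, in electronic energy in the gas phase, lowers the barrier, counted from the complex of the two partners, by 1.9 kcal/mol. Next in line, going from B3LYP-D3(BJ)/def2-SVP to ωB97X-D/6-311+G(d,p)//B3LYP-D3(BJ)/def2-SVP, in electronic energy in the gas phase, raises the barrier, counted from the complex of the two partners, by 1.5 kcal/mol, and going from B3LYP-D3(BJ)/def2-SVP to ωB97X-D/def2-TZVP//B3LYP-D3(BJ)/def2-SVP, in electronic energy in the gas phase, raises the barrier, counted from the complex of the two partners, by 2.3 kcal/mol.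

Three continuum models remain: the barrier, counted from the complex of the two partners, falls by 1.1 kcal/mol on the way from the gas phase into the SMD (solvation model based on density) continuum model of acetonitrile, at B3LYP-D3(BJ)/def2-SVP, in electronic energy. With the second, the barrier, counted from the complex of the two partners, moves by 0.5 kcal/mol on the way from the gas phase into a conductor-like polarizable continuum model of toluene, at B3LYP-D3(BJ)/def2-SVP, in electronic energy: the two values count as about the same. With the third, the barrier, counted from the complex of the two partners, moves by 0.7 kcal/mol on the way from the gas phase into the SMD (solvation model based on density) continuum model of toluene, at B3LYP-D3(BJ)/def2-SVP, in electronic energy: the two values count as about the same.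

The path then leads on to the product. The geometries give a -52.5 kcal/mol reaction energy between the minima at the two ends of the path, in electronic energy at B3LYP-D3(BJ)/def2-SVP in the gas phase. The calculation also gives a -57.1 kcal/mol reaction energy between the minima at the two ends of the path, in electronic energy at ωB97M-V/def2-TZVP//B3LYP-D3(BJ)/def2-SVP in the gas phase. The blind forecast of -48.0 kcal/mol for the reaction energy in electronic energy between the minima at the two ends of the path at ωB97M-V/def2-TZVP//B3LYP-D3(BJ)/def2-SVP in the gas phase was 9.1 kcal/mol too high.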